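`[N-:8]=[N+:5]=[O:4].CCC[C:9]1=[CH:2]CCCC1`

Two bonds have to be made here, O4-C9 and N8-C2. The step as drawn is `[N-:8]=[N+:5]=[O:4].CCC[C:9]1=[CH:2]CCCC1>>CCC[C@:9]12CCCC[C@H:2]1[N:8]=[N:5][O:4]2`. As drawn, from left to right, this step is a 1,3-dipolar cycloaddition of nitrous oxide to an alkene.

Start with the partners. One is `[N-:8]=[N+:5]=[O:4]`, a chain of three atoms, N8, N5 and O4, with a formal negative charge on N8 and a formal positive charge on N5. The other is `CCC[C:9]1=[CH:2]CCCC1`, a six-membered ring with one double bond, C9-C2. C9 carries the propyl chain and has no hydrogen; C2 carries one hydrogen.

Across the arrow, C9-C2 drops to a single bond, and so does O4-N5. The product is `CCC[C@:9]12CCCC[C@H:2]1[N:8]=[N:5][O:4]2`. Its new ring holds five atoms and shares one bond with the old six-membered ring. The formal charges on N8 and N5 are gone in that drawing, and N5 stays between N8 and O4. The oxygen end of the chain sits on the carbon with the propyl chain, and the nitrogen end sits on the carbon with the hydrogen. Both C9 and C2 carry a stereo mark in that drawing, and the four remaining carbons of the old ring take no part in the bonds drawn as changing.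

A chemist planning this wants a few plain things from the calculation: where the transition state sits, how high the barrier is, and what the reaction energy comes to. For the numbers, what follows is electronic energy at B3LYP-D3(BJ)/def2-SVP in the gas phase, with each barrier counted from the complex of the two partners, wherever nothing else is named. Bond orders are Wiberg bond orders in the IAO basis and charges are IAO charges.

Where on the way does the transition state lie? The transition state lies at 44% of the stretch of the path in which the bonds change. Which lengths do O4-C9 and N8-C2 have at that spot? 44% of the way along the stretch of the path in which the bonds change, the electronic energy at B3LYP-D3(BJ)/def2-SVP in the gas phase lies 28.2 kcal/mol above the complex of the two partners; O4-C9 measures 2.12 Å (bond order 0.30), N8-C2 measures 2.01 Å (0.45).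

How much energy does the step ask for? The climb comes out as a 28.2 kcal/mol barrier at B3LYP-D3(BJ)/def2-SVP in the gas phase, in electronic energy, above the complex of the two partners. Beside it stands a 32.2 kcal/mol barrier at ωB97M-V/def2-TZVP//B3LYP-D3(BJ)/def2-SVP in the gas phase, in electronic energy, above the complex of the two partners.

Is the transition state early, central or late? At the transition state the two forming bonds stand, on average, at 40% of their change in bond order; under 40% counts as early and over 60% as late, so it is central; the per cent of the stretch measures something else, the place on the way. Along the path the bonds change in one stage.

Further on, the bonds to look at are again O4-C9 and N8-C2. 75% of the way along the stretch of the path in which the bonds change, the electronic energy at B3LYP-D3(BJ)/def2-SVP in the gas phase lies 17.5 kcal/mol above the complex of the two partners; O4-C9 measures 1.85 Å (bond order 0.61), N8-C2 measures 1.68 Å (0.82). At 75% of that stretch the path is not yet at its end: the energy there lies 19.7 kcal/mol above the minimum at the product end of the path. The calculation gives a reaction energy of -2.2 kcal/mol at B3LYP-D3(BJ)/def2-SVP in the gas phase, in electronic energy, between the minima at the two ends of the path. With the geometries unchanged, a better level, ωB97M-V/def2-TZVP, gives this step a reaction energy of -9.2 kcal/mol.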